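Let us put the 4-nitrophenyl member on the board: `C[C:7](=[O:5])/[CH:2]=[CH:1]\[O:6][C:3](=O)c1ccc([N+](=O)[O-])cc1>>C/[C:7]([O:5][C:3](=O)c1ccc([N+](=O)[O-])cc1)=[CH:2]/[CH:1]=[O:6]`. Reading the drawing from left to right, C7 carries a methyl group and the ketone oxygen O5, C2 and C1 each carry one hydrogen, and O6 on C1 holds the acyl carbon C3. On the other side of the arrow, C3 sits on O5. O5-C3 forms and O6-C3 breaks. C3 keeps its double bond to oxygen on both sides of the arrow. Along the chain from O5 to O6, C7-C2 rises to a double bond, C2-C1 drops to a single bond, C1-O6 rises to a double bond, and O5-C7 drops to a single bond.

Beside it we write the hydrogen member, `C[C:7](=[O:5])/[CH:2]=[CH:1]\[O:6][CH:3]=O`. One group differs between the two, the group on C3: a 4-nitrophenyl ring in one member, a hydrogen atom in the other. The nitro group stands on the ring position opposite the attachment to C3. C3 is the atom at which one bond forms and another breaks, and the change sits directly on that reacting atom.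

What happens to the barrier? Does the group on C3 reach the bond to O5, the bond to O6, or both? And where does each step end?

We need a convention for the energies: unless something else is named, an energy here is an electronic energy at ωB97M-V/def2-TZVP on geometries from B3LYP-D3(BJ)/def2-SVP in the gas phase, and a barrier is counted from the reactant at its lowest located minimum. In the calculation, going from the hydrogen member to the 4-nitrophenyl member raises the barrier in electronic energy above the reactant at its lowest located minimum at ωB97M-V/def2-TZVP//B3LYP-D3(BJ)/def2-SVP in the gas phase by 3.1 kcal/mol, from 15.9 kcal/mol to 19.0 kcal/mol.

Now to the saddle points, one member at a time, with one convention for the bonds: by bond order is meant the Wiberg bond order in the IAO basis, at B3LYP-D3(BJ)/def2-SVP. We begin with the member that carries the ring, and with the two bonds at C3. In the optimised structure, O5-C3 at the transition state of the 4-nitrophenyl member, 1.72 Å, and O6-C3, 1.72 Å, are about the same. How far has each of them come? At the transition state of the 4-nitrophenyl member, O6-C3 and O5-C3 are about equally far along.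

Turning to the hydrogen member, O5-C3 at the transition state of the hydrogen member, 1.71 Å, and O6-C3, 1.70 Å, are about the same.

Now we set the two saddle points side by side: the two members are about the same in the O5-C3 distance, the O6-C3 distance, the share of its change in bond order that O5-C3 has made and the share of its change in bond order that O6-C3 has made, all at the transition state. Where on the path do they stand? The transition state is central in both members.

Where does each step end, measured against its own reactant? The reaction energy in electronic energy between the separate, relaxed molecules of the two sides at ωB97M-V/def2-TZVP//B3LYP-D3(BJ)/def2-SVP in the gas phase for the hydrogen member, 2.7 kcal/mol, and that for the 4-nitrophenyl member, 3.6 kcal/mol, are about the same.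

A further pair of computed barriers goes on the board, to sit beside the first pair: the barrier in electronic energy above the reactant at its lowest located minimum at B3LYP-D3(BJ)/def2-SVP in the gas phase for the 4-nitrophenyl member, 18.3 kcal/mol, is higher than that for the hydrogen member, 14.5 kcal/mol.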